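Let us begin with only the two drawings on the board, and nothing else. The forecaster thought at once of two events that would happen in a single motion. We write the reactant, `O=[C:6](N/[N:3]=[CH:2]\O)[OH:7]`, and under it the product, `O=[C:6]1N[N:3]1[CH:2](O)[OH:7]`. Reading the drawings, C6-N3 forms and closes a ring of three atoms made of C6, N3 and the nitrogen between them. C2-O7 forms while C6-O7 breaks, and the hydroxyl oxygen ends up on the carbon that already carries one hydroxyl group. C2-N3 drops to a single bond.

The forecaster reasoned that the small ring with two nitrogens and a carbonyl carbon would be costly to build. It reasoned that the hydroxyl group would have to pass through a tight four-centre arrangement with poor overlap, and that O7 would be shared between two carbons which are themselves being drawn toward each other through N3. The forecaster judged that the carbonyl oxygen on C6 and the hydroxyl group on C2 would each help somewhat, but it expected neither to make up for the cost of the ring. From this the forecaster concluded that the barrier would be high. The forecaster also argued that the product should lie above the open chain, so it expected a transition state that looks like the product. It pictured the ring bond as close to a stretched single bond, and it expected the new bond to oxygen to be somewhat longer than that.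

Now we turn to the optimised saddle point, where the reacting atoms C6, O7, C2 and N3 make a ring of four atoms. We begin with the ring bond, and the geometry shows C6-N3 measuring 1.65 Å at the transition state. On this distance, the forecast of 1.78 Å for C6-N3 came out 0.13 Å too long, which counts as a hit. For the migrating oxygen we find C2-O7 measuring 1.80 Å, and at the other end of its journey C6-O7 measuring 1.68 Å. The forecast of 1.95 Å for C2-O7 came out 0.15 Å too long, which counts as a hit.

How far have the bonds come at this point? A word on the bookkeeping: the bond orders are of Wiberg's kind, in the IAO basis and the charges are IAO charges, at B3LYP-D3(BJ)/def2-SVP. With that settled, C6-N3 has made 51% of its change in bond order at the transition state, and C2-O7 has made 46% of its change in bond order. For the bond that is given up, C6-O7 has made 51% of its change in bond order. We also note that on average the three forming and breaking bonds stand at 49% of their change in bond order. As to where the saddle point sits on the path, the blind forecast that the transition state would be late does not hold: the saddle point is central.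

That leaves the height of the climb, and here we need a convention: barriers are counted from the minimum at the reactant end of the path; unless something else is named they are given in electronic energy, in the gas phase, at M06-2X/def2-TZVP//B3LYP-D3(BJ)/def2-SVP. The two ends of the path are separated by a reaction energy of 30.6 kcal/mol in electronic energy between the minima at the two ends of the path at M06-2X/def2-TZVP//B3LYP-D3(BJ)/def2-SVP in the gas phase. For the climb itself the calculation gives a barrier of 76.9 kcal/mol in electronic energy above the minimum at the reactant end of the path at M06-2X/def2-TZVP//B3LYP-D3(BJ)/def2-SVP in the gas phase. Regarding that height, the blind forecast of 54.0 kcal/mol for the barrier in electronic energy above the minimum at the reactant end of the path at M06-2X/def2-TZVP//B3LYP-D3(BJ)/def2-SVP in the gas phase came out 22.9 kcal/mol too low.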